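`C[C:8]([N+](=O)[O-])=[CH2:9].C[C:6](=[O:2])[O:3][OH:7]`

Let us start with the bonds. C9-O7 forms and C8-O7 forms, so the outer oxygen of the peracid ends up bridging the two alkene carbons. H7-O2 forms as well. On the other side of the ledger, O7-H7 breaks and O7-O3 breaks. We draw the alkene as `C[C:8]([N+](=O)[O-])=[CH2:9]`, with a methyl group and a nitro group both on C8 and a plain methylene end at C9, and the peracid as `C[C:6](=[O:2])[O:3][OH:7]`. The products are the epoxide `C[C@:8]1([N+](=O)[O-])[CH2:9][O:7]1`, a three-membered ring as drawn, and the acid `C[C:6]([OH:2])=[O:3]`.

We follow the oxygen count in the acid part. O2 is the carbonyl oxygen at the start and carries the former H7 at the end. O3 is bonded to O7 at the start and is the carbonyl oxygen at the end. C6-O2 drops to a single bond, O3-C6 rises to a double bond, and C9-C8 drops to a single bond inside the new ring.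

So O7 leaves both H7 and O3 and takes up two carbons, all in the same step. What do we want to know? How high is the barrier for this oxygen transfer? And how does that number depend on the level at which we evaluate the energy, when the structures stay as they were optimised?

We fix our convention before any energy goes on the board: the level is B3LYP-D3(BJ)/def2-SVP in the gas phase and the energies are given in electronic energy, unless something else is named; a barrier is counted from the separated molecules.

Now the barrier, level by level, and we write the whole row at once: with the saddle point and the minima on both sides kept as optimised at B3LYP-D3(BJ)/def2-SVP, the barrier in electronic energy above the separated molecules in the gas phase comes to 16.8 kcal/mol at B3LYP-D3(BJ)/def2-SVP, 20.4 kcal/mol at B3LYP/def2-SVP, 30.7 kcal/mol at M06-2X/6-31G(d), 30.6 kcal/mol at ωB97M-V/def2-TZVP and 29.7 kcal/mol at ωB97X-D/def2-TZVP.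

Next to the barriers we want the energy of reaction, again one level per line. For the level of the geometry we write a -47.2 kcal/mol reaction energy in electronic energy between the separate, relaxed molecules of the two sides at B3LYP-D3(BJ)/def2-SVP in the gas phase. The same functional with its dispersion term left off yields a -47.2 kcal/mol reaction energy in electronic energy between the separate, relaxed molecules of the two sides at B3LYP/def2-SVP//B3LYP-D3(BJ)/def2-SVP in the gas phase. Then we have a -53.1 kcal/mol reaction energy in electronic energy between the separate, relaxed molecules of the two sides at M06-2X/6-31G(d)//B3LYP-D3(BJ)/def2-SVP in the gas phase. Below it goes a -49.4 kcal/mol reaction energy in electronic energy between the separate, relaxed molecules of the two sides at ωB97M-V/def2-TZVP//B3LYP-D3(BJ)/def2-SVP in the gas phase. The final line of this column is a -50.2 kcal/mol reaction energy in electronic energy between the separate, relaxed molecules of the two sides at ωB97X-D/def2-TZVP//B3LYP-D3(BJ)/def2-SVP in the gas phase.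

What does the dispersion term do to the barrier? Here, at B3LYP-D3(BJ)/def2-SVP, in electronic energy, the D3(BJ) dispersion term lowers the barrier, counted from the separated molecules, by 3.5 kcal/mol.

Now the shifts against the level of the geometry, in the same order. Set against B3LYP-D3(BJ)/def2-SVP, M06-2X/6-31G(d)//B3LYP-D3(BJ)/def2-SVP raises the barrier, counted from the separated molecules, by 13.9 kcal/mol, both in electronic energy in the gas phase. Set against B3LYP-D3(BJ)/def2-SVP, ωB97M-V/def2-TZVP//B3LYP-D3(BJ)/def2-SVP raises the barrier, counted from the separated molecules, by 13.8 kcal/mol, both in electronic energy in the gas phase. Set against B3LYP-D3(BJ)/def2-SVP, ωB97X-D/def2-TZVP//B3LYP-D3(BJ)/def2-SVP raises the barrier, counted from the separated molecules, by 12.8 kcal/mol, both in electronic energy in the gas phase.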